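I start with what is drawn. The diazo compound `COC(=O)[C:2](C#N)=[N+:4]=[N-:8]` has C2 joined to N4, and N4 joined to the terminal N8. C2 also carries a methyl ester group and a cyano group. N4 is drawn with a positive formal charge, N8 with a negative one. The other molecule is `COC(=O)[CH:6]=[CH2:3]`. Its C6 bears a methyl ester group and one hydrogen. C3 is a bare methylene end.

Now the connections. C2-C6 forms. N8-C3 forms. That puts C2, N4, N8, C3 and C6 into a ring of five atoms. C6-C3 drops to a single bond, and so does C2-N4. The product is `COC(=O)[C@@:2]1(C#N)[N:4]=[N:8][CH2:3][C@@H:6]1C(=O)OC`, where C2 has four non-hydrogen neighbours and sits next to the ester-bearing C6.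

How high is the climb? The forecaster reasoned that the ester and cyano groups on C2 stabilise the dipole and weaken its nucleophilic character. It thought that the acrylate is electron-poor as well, so that no helpful pairing of the two partners would exist. The forecaster argued that joining the doubly substituted C2 to the substituted C6 is the less natural pairing of ends and should cost extra. A barrier above that of a simple diazoalkane addition was expected.

And the energy of the whole step? The forecaster reasoned that trading pi bonding for two sigma bonds should release energy. It thought that the stabilised starting dipole and the two packed neighbouring centres would reduce the driving force.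

I need a convention before any value: unless something else is named, an energy here is an electronic energy at ωB97M-V/def2-TZVP on geometries from B3LYP-D3(BJ)/def2-SVP in the gas phase, and a barrier is counted from the separated molecules. With that fixed, the saddle point gives an 18.1 kcal/mol barrier in electronic energy above the separated molecules at ωB97M-V/def2-TZVP//B3LYP-D3(BJ)/def2-SVP in the gas phase. On the height, the blind forecast of 23.0 kcal/mol for the barrier in electronic energy above the separated molecules at ωB97M-V/def2-TZVP//B3LYP-D3(BJ)/def2-SVP in the gas phase came out 4.9 kcal/mol too high. For the product side I find a reaction energy in electronic energy between the separate, relaxed molecules of the two sides at ωB97M-V/def2-TZVP//B3LYP-D3(BJ)/def2-SVP in the gas phase that comes to -27.6 kcal/mol. The blind forecast of -22.0 kcal/mol for the reaction energy in electronic energy between the separate, relaxed molecules of the two sides at ωB97M-V/def2-TZVP//B3LYP-D3(BJ)/def2-SVP in the gas phase came out 5.6 kcal/mol too high.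

One saddle point, several numbers. I keep the geometries and change the level: on the geometries optimised at B3LYP-D3(BJ)/def2-SVP, the saddle point's and those of the minima on both sides, the barrier in electronic energy above the separated molecules in the gas phase comes to 13.0 kcal/mol at B3LYP-D3(BJ)/def2-SVP, 16.7 kcal/mol at B3LYP-D3(BJ)/def2-TZVP, 17.1 kcal/mol at M06-2X/6-311+G(d,p), 14.9 kcal/mol at PBE0-D3(BJ)/def2-TZVP and 18.1 kcal/mol at ωB97M-V/def2-TZVP. Against the geometry's own level I take the shifts one by one. In electronic energy in the gas phase, the change from B3LYP-D3(BJ)/def2-SVP to B3LYP-D3(BJ)/def2-TZVP//B3LYP-D3(BJ)/def2-SVP raises the barrier, counted from the separated molecules, by 3.7 kcal/mol. In electronic energy in the gas phase, the change from B3LYP-D3(BJ)/def2-SVP to M06-2X/6-311+G(d,p)//B3LYP-D3(BJ)/def2-SVP raises the barrier, counted from the separated molecules, by 4.2 kcal/mol. In electronic energy in the gas phase, the change from B3LYP-D3(BJ)/def2-SVP to PBE0-D3(BJ)/def2-TZVP//B3LYP-D3(BJ)/def2-SVP raises the barrier, counted from the separated molecules, by 2.0 kcal/mol.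

The medium comes next. For toluene, going from the gas phase to a conductor-like polarizable continuum model of toluene at B3LYP-D3(BJ)/def2-SVP, in electronic energy, raises the barrier, counted from the separated molecules, by 1.3 kcal/mol. With the other toluene model, going from the gas phase to the SMD (solvation model based on density) continuum model of toluene at B3LYP-D3(BJ)/def2-SVP, in electronic energy, moves the barrier, counted from the separated molecules, by 0.6 kcal/mol, which counts as about the same. For acetonitrile, going from the gas phase to a conductor-like polarizable continuum model of acetonitrile at B3LYP-D3(BJ)/def2-SVP, in electronic energy, raises the barrier, counted from the separated molecules, by 2.3 kcal/mol. Finally, going from the gas phase to the SMD (solvation model based on density) continuum model of acetonitrile at B3LYP-D3(BJ)/def2-SVP, in electronic energy, moves the barrier, counted from the separated molecules, by 0.8 kcal/mol, which counts as about the same.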